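Start with what sits on the reacting atoms of the nitrone `CC(=O)/[CH:1]=[N+:5](/C)[O-:3]`: C1 carries the acetyl group and one hydrogen, N5 carries a methyl group, and O3 is the negatively charged end. In the alkene `C[C:7]([N+](=O)[O-])=[CH2:8]`, C7 carries a methyl group and the nitro group, and C8 is a bare methylene end. Two new bonds join these molecules and close a five-membered ring.

The fork lies in which alkene carbon meets which end of the nitrone. One way is drawn as `CC(=O)/[CH:1]=[N+:5](/C)[O-:3].C[C:7]([N+](=O)[O-])=[CH2:8]>>CC(=O)[C@@H:1]1[N:5](C)[O:3][CH2:8][C@@:7]1(C)[N+](=O)[O-]`: C1-C7 and O3-C8 are the new bonds, with the substituted carbon going to carbon. The other way is drawn as `CC(=O)/[CH:1]=[N+:5](/C)[O-:3].C[C:7]([N+](=O)[O-])=[CH2:8]>>CC(=O)[C@@H:1]1[N:5](C)[O:3][C@@:7](C)([N+](=O)[O-])[CH2:8]1`: C1-C8 and O3-C7 are the new bonds, with the substituted carbon going to oxygen. Either way, C1-N5 drops to a single bond, and so does the alkene bond between C7 and C8. Each way comes as an endo and an exo path, which gives four products: `CC(=O)[C@@H]1N(C)OC[C@@]1(C)[N+](=O)[O-]` from endo at carbon, `CC(=O)[C@@H]1N(C)OC[C@]1(C)[N+](=O)[O-]` from exo at carbon, `CC(=O)[C@H]1C[C@](C)([N+](=O)[O-])ON1C` from endo at oxygen and `CC(=O)[C@@H]1C[C@](C)([N+](=O)[O-])ON1C` from exo at oxygen.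

The forecaster reasoned that the nitro group would make the alkene electron-poor, with the filled orbital of the nitrone feeding the empty orbital of the alkene. It reasoned that the orbitals should pair O3 with C8 and C1 with C7. It argued that a bond from O3 to C7 would pair mismatched lobes. The forecaster mistakenly thought that endo would bring the nitro and acetyl groups onto the same side, where the two should repel each other; with this Z nitrone it is exo that puts them on the same side. The forecaster expected that exo would lie below endo in each pair, and that the paths with the substituted carbon at carbon would lie below those with it at oxygen.

Unless something else is named, an energy here is an electronic energy at ωB97M-V/def2-TZVP on geometries from B3LYP-D3(BJ)/def2-SVP in the gas phase, and a barrier is counted from the separated molecules. Turning to the four barriers: the blind forecast that the barriers would rise in the order the exo substituted carbon at carbon path, the endo substituted carbon at carbon path, the exo substituted carbon at oxygen path and the endo substituted carbon at oxygen path does not hold: in rising order of the barrier in electronic energy above the separated molecules at ωB97M-V/def2-TZVP//B3LYP-D3(BJ)/def2-SVP in the gas phase: the endo substituted carbon at oxygen path, 8.3 kcal/mol, and the endo substituted carbon at carbon path, 8.6 kcal/mol, about the same; the exo substituted carbon at oxygen path, 10.7 kcal/mol; the exo substituted carbon at carbon path, 13.4 kcal/mol.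

Now the two endo paths side by side: the barrier in electronic energy above the separated molecules at ωB97M-V/def2-TZVP//B3LYP-D3(BJ)/def2-SVP in the gas phase of the endo substituted carbon at oxygen path and that of the endo substituted carbon at carbon path lie 0.3 kcal/mol apart, which counts as about the same. The endo substituted carbon at oxygen path and the endo substituted carbon at carbon path lie too close to name a winner. Beside its exo partner, the barrier in electronic energy above the separated molecules at ωB97M-V/def2-TZVP//B3LYP-D3(BJ)/def2-SVP in the gas phase of the endo substituted carbon at oxygen path lies 2.4 kcal/mol below that of the exo substituted carbon at oxygen path. Beside the exo path at carbon, the barrier in electronic energy above the separated molecules at ωB97M-V/def2-TZVP//B3LYP-D3(BJ)/def2-SVP in the gas phase of the endo substituted carbon at oxygen path lies 5.1 kcal/mol below that of the exo substituted carbon at carbon path.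

What do the transition states look like? By bond order is meant the Wiberg bond order in the IAO basis, by charge the IAO charge, at B3LYP-D3(BJ)/def2-SVP. Take the endo path at carbon: C1-C7 stands at 31% of its change in bond order at the transition state of the endo substituted carbon at carbon path, and O3-C8 stands at 56% of its change in bond order. Put as a comparison, at the transition state of the endo substituted carbon at carbon path, C1-C7 is less advanced than O3-C8, and the transition state of the endo substituted carbon at carbon path is central. On the exo path at carbon, C1-C7 stands at 33% of its change in bond order at the transition state of the exo substituted carbon at carbon path, and O3-C8 stands at 49% of its change in bond order. For its position, the transition state of the exo substituted carbon at carbon path is central.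

Next, the endo path at oxygen: C1-C8 stands at 50% of its change in bond order at the transition state of the endo substituted carbon at oxygen path, and O3-C7 stands at 29% of its change in bond order. Bond against bond, at the transition state of the endo substituted carbon at oxygen path, O3-C7 is less advanced than C1-C8, and the transition state of the endo substituted carbon at oxygen path is early. The exo path at oxygen has its own pair of values: C1-C8 stands at 47% of its change in bond order at the transition state of the exo substituted carbon at oxygen path, and O3-C7 stands at 28% of its change in bond order. Here too, at the transition state of the exo substituted carbon at oxygen path, C1-C8 is further along than O3-C7, and the transition state of the exo substituted carbon at oxygen path is early.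

The alkene carbons can be read atom by atom. On the two endo paths the calculation has a charge of -0.15 e on C8 at the transition state of the endo substituted carbon at carbon path and a charge of -0.28 e on C8 at the transition state of the endo substituted carbon at oxygen path. The two exo paths show a charge of -0.17 e on C8 at the transition state of the exo substituted carbon at carbon path and a charge of -0.29 e on C8 at the transition state of the exo substituted carbon at oxygen path.

That leaves the finished rings. For these, in rising order of the reaction energy in electronic energy between the separate, relaxed molecules of the two sides at ωB97M-V/def2-TZVP//B3LYP-D3(BJ)/def2-SVP in the gas phase: the endo substituted carbon at oxygen path, -38.1 kcal/mol, and the exo substituted carbon at oxygen path, -37.9 kcal/mol, about the same; the endo substituted carbon at carbon path, -30.2 kcal/mol, and the exo substituted carbon at carbon path, -29.9 kcal/mol, about the same. Does the reaction energy go along with the barrier here?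

Among the four paths, in two of the three pairs that differ in both, the lower barrier in electronic energy above the separated molecules at ωB97M-V/def2-TZVP//B3LYP-D3(BJ)/def2-SVP in the gas phase goes with the lower reaction energy between the separate, relaxed molecules of the two sides, in the other one with the higher: the two do not go one way together; in two further pairs the barrier differs though the reaction energy does not.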